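`O=[N+]([O-])[C:9]1=[CH:4]CCC1.C[C:10](=[O:6])[O:8][OH:5]>>O=[N+]([O-])[C@:9]12CCC[C@H:4]1[O:5]2.C[C:10]([OH:6])=[O:8]`

`FC(F)(F)[C:9]1=[CH:4]CCC1.C[C:10](=[O:6])[O:8][OH:5]>>FC(F)(F)[C@:9]12CCC[C@H:4]1[O:5]2.C[C:10]([OH:6])=[O:8]`

The pair shown is made of two reactions of a single class: from left to right as drawn, an epoxidation of an alkene by a peracid (the Prilezhaev reaction) each time.

The nitro member and the trifluoromethyl member differ in one group: a nitro group in the nitro member, a trifluoromethyl group in the trifluoromethyl member. On the left-hand side and on the right-hand side of both reactions, that group stands directly on C9, one of the atoms whose bonds change. Each left-hand side holds two molecules, a ring of five carbon atoms with one double bond and a peracid. In the ring of each member, that double bond joins C9 to C4, and C4 carries a hydrogen. In the peracid, a chain runs from C10 through O8 and O5 to H5, and O6 is doubly bonded to C10. Each right-hand side also holds two molecules: an epoxide, its three-membered ring fused to the five-membered ring, and a carboxylic acid. The bond changes are the same in both reactions. C9-O5 and C4-O5 form and close the epoxide, and H5-O6 forms in the acid. O5-H5 and O5-O8 are lost. C9-C4 drops to a single bond, C10-O6 drops to a single bond, and O8-C10 rises to a double bond.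

A difference of 1.0 kcal/mol or less is too close to call; above that, the lower reaction energy is the more negative or less positive one; one definition serves both members: right-hand side less left-hand side, taken between the separate, relaxed molecules of the two sides; structures are not part of the comparison: reactants and products are those optimised at B3LYP-D3(BJ)/def2-SVP for both levels; gas phase and electronic energy are common to the four reaction energies.

The nitro member's reaction energy at B3LYP-D3(BJ)/def2-SVP amounts to -49.3 kcal/mol, the trifluoromethyl member's to -50.6 kcal/mol; the trifluoromethyl member's reaction energy is the lower of the two, by 1.3 kcal/mol.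

At ωB97M-V/def2-TZVP the reaction energy of the nitro member is -51.8 kcal/mol and that of the trifluoromethyl member -52.5 kcal/mol; neither is named as the lower, since 0.7 kcal/mol is too close to call.

The difference, the trifluoromethyl member's reaction energy less the nitro member's, is what a formal exchange would cost or give: the trifluoromethyl member's reaction forwards together with the nitro member's backwards.

The nitro member's reaction energy shifts by -2.5 kcal/mol between B3LYP-D3(BJ)/def2-SVP and ωB97M-V/def2-TZVP; the trifluoromethyl member's shifts by -1.9 kcal/mol; the difference was -1.3 kcal/mol and becomes -0.7 kcal/mol: a change of 0.6 kcal/mol.

For 570 pairs from 412 reactions of the class, signs aside, the median is 1.8 kcal/mol for a reaction energy's shift and 0.2 kcal/mol for a difference's change, and 0.5 kcal/mol bounds the change in eight pairs out of ten; of 314 pairs with a lower member at B3LYP-D3(BJ)/def2-SVP, that member is still the lower at ωB97M-V/def2-TZVP in 289, the other one in none, and the call is too close in 25; this pair is part of that count.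

For a pair of the class that was not counted, the difference at B3LYP-D3(BJ)/def2-SVP is kept as the estimate at ωB97M-V/def2-TZVP, with 0.5 kcal/mol either way covering eight cases out of ten; the lower member stays the lower in 289 of 314 pairs that can be ranked; for a single reaction energy the median shift is 1.8 kcal/mol, two times the difference's 0.2 kcal/mol or more; whether either level is right in itself, these counts do not say.

In this pair the difference changes by 0.6 kcal/mol, outside the rule's 0.5 kcal/mol; at B3LYP-D3(BJ)/def2-SVP the lower reaction energy belongs to the trifluoromethyl member; at ωB97M-V/def2-TZVP the call is too close.

How often such an estimate holds was counted on some computed cases of the class; for further cases it may hold less often.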